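In `C[C:8]#[N+:5][C-:6](c1ccccc1F)[CH:1]=[CH2:3]>>C[C:8]1=[N:5][C:6](c2ccccc2F)=[CH:1][CH2:3]1`, the bond to be made is C8-C3, and no bond has to be broken outright. The step drawn here, read from left to right, is a 1,5-electrocyclisation of a C-vinyl nitrile ylide. The reactant is an open chain in which C8 is bonded to N5, N5 to C6, C6 to C1 and C1 to C3. C8 bears a methyl group and is triply bonded to N5. N5 carries a formal positive charge and is joined by a single bond to C6, which carries a formal negative charge. Besides N5 and C1, C6 bears a phenyl ring with a fluorine atom at the ortho position. C1 bears one hydrogen atom and is double-bonded to C3, a methylene end. The molecule as a whole is neutral. C8 and C3 stand at the two ends of the chain, and the new C8-C3 bond joins them. The C1-C3 bond drops to a single bond, and the C6-C1 bond rises to a double bond. C8-N5 is drawn as a triple bond in the reactant and as a double bond in the product. C6-N5 is drawn as a single bond on both sides. Every hydrogen atom stays on its carbon. The product carries no formal charges and holds a new five-membered ring of one nitrogen and four carbons, in which C3 is a methylene group bonded to C1 and C8, and C6, still bearing the fluorophenyl group, is double-bonded to C1. Barriers from the reactant at its lowest located minimum, in electronic energy, in the gas phase, on geometries optimised at B3LYP-D3(BJ)/def2-SVP. This step's barrier is 10.5 kcal/mol at B3LYP-D3(BJ)/def2-SVP and 10.0 kcal/mol at B3LYP-D3(BJ)/def2-TZVP: it moves by -0.5 kcal/mol. Among the 39 steps of its class computed alike the median move is -0.7 kcal/mol; between -1.1 kcal/mol and -0.5 kcal/mol lie eight of ten: this step lies at the upper edge of that span. Add the class's median to a barrier at B3LYP-D3(BJ)/def2-SVP: in eight of ten or more of these steps the sum lay within 0.4 kcal/mol of the barrier at B3LYP-D3(BJ)/def2-TZVP; on a next step of the class allow for as much. For this step the sum is 9.8 kcal/mol and the barrier at B3LYP-D3(BJ)/def2-TZVP 10.0 kcal/mol: 0.2 kcal/mol apart, within the allowance; taken as it is, the barrier at B3LYP-D3(BJ)/def2-SVP misses that at B3LYP-D3(BJ)/def2-TZVP by 0.5 kcal/mol; this step is one of the 39 steps counted.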